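The bonds to be made and broken are read from the atom labels in `C[C:9](/[CH:5]=[C:1](/c1ccccn1)[CH:7]=[CH2:8])=[C:2]=O>>C[C:9]1=[CH:5][C:1](c2ccccn2)=[CH:7][CH2:8][C:2]1=O`. The step drawn here, read from left to right, is a six-electron ring closure of a dienylketene to a cyclohexa-2,4-dienone. The reactant is an open-chain molecule with two unsaturated ends: a ketene unit, in which C2 is the central carbon, and a vinyl group, which ends in the methylene carbon C8. Between these two ends lies the double bond joining C5 and C1. The product is one molecule as well, a cyclic ketone whose carbocycle has six members. C2-C8 forms, and it is the one new sigma bond of the step: it joins the central ketene carbon to the methylene end and closes the ring. No pair of atoms bonded in the reactant comes apart. The changes elsewhere are changes of bond order in the drawing. C2-C9 drops to a single bond, C5-C1 drops to a single bond, and C7-C8 drops to a single bond. C9-C5 rises to a double bond, and C1-C7 rises to a double bond. A methyl group sits on C9. A pyridine ring sits on C1, attached through the carbon next to its nitrogen. C5 and C7 each bear one hydrogen, and C8 bears two. Geometries, harmonic frequencies and energies are all computed at B3LYP-D3(BJ)/def2-SVP in the gas phase; in this class one molecule becomes another; for both reaction energies the reactant side's energy is taken off the product side's: a difference between the minima at the two ends of the path; 298.15 K, every species an ideal gas at 1 atm. This step's reaction energy: -32.5 kcal/mol in electronic energy, -29.8 kcal/mol in free energy; the correction is +2.7 kcal/mol. By itself the entropy term is +1.9 kcal/mol: no molecule is gained or lost, so little free motion is traded for vibration or back; the rest of the correction, +0.8 kcal/mol, is zero-point energy and thermal enthalpy. Leaving the class aside and counting all 550 computed steps in which one molecule becomes another, none larger than 23 non-hydrogen atoms, the corrections centre on a median of +0.7 kcal/mol, with four in five between -1.8 kcal/mol and +3.6 kcal/mol; where no class is known, add 0.7 kcal/mol to the electronic reaction energy and keep a margin of 2.9 kcal/mol. Set apart as this class, 67 counted steps show a median correction of +2.8 kcal/mol, with +2.4 kcal/mol to +3.3 kcal/mol for four in five; this step's own correction lies inside that range. For a further step of the class: add 2.8 kcal/mol to its electronic reaction energy to obtain the one in free energy; margin 0.5 kcal/mol (how far that range reaches from its median); the two margins come from how far the corrections scatter; the error of the level itself is in neither. On this step the coarser rule gives -31.8 kcal/mol against -29.8 kcal/mol computed: 2.0 kcal/mol apart, inside the coarser rule's margin of 2.9 kcal/mol. By the class's median, -32.5 kcal/mol plus 2.8 kcal/mol, the estimate for this step is -29.7 kcal/mol: a gap of 0.1 kcal/mol to the computed -29.8 kcal/mol, inside the class's margin of 0.5 kcal/mol; of the two the class's rule lands nearer.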